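What happens, bond by bond, when the bridged compound `CO[C:3]1=[C:7](C)[C@H:1]2[O:11][C:6](=O)[C@@H:2]1[CH:10]=[C:4]2C` goes over to `COc1ccc(C)cc1C` and `O=C=O`, and how high is the barrier on the way?

Two bonds have to break, C2-C6 and C1-O11, and no new bond forms between atoms that were unconnected. The other changes are in the bonds that stay, and by bond order is meant the Wiberg bond order in the IAO basis, by charge the IAO charge. O11-C6 rises to a double bond, and the departing bridge leaves as carbon dioxide. The ring bonds C2-C10, C2-C3, C4-C1 and C1-C7 gain double-bond character, while C10-C4 and C3-C7, drawn double in the reactant, end up as bonds of a benzene ring.

The structure shows where these bonds lie. The reactant is built on a six-membered carbon ring spanned by a two-atom ester bridge. C3 carries the methoxy group and is doubly bonded to C7, which carries a methyl group. C4 carries the second methyl group and is doubly bonded to C10. C1 and C2 are the bridgeheads, each with one hydrogen, and the bridge between them runs through O11 and the carbonyl carbon C6. These substituents stay on their atoms in the product.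

Four questions are open. Does the path have one stage or several? Where does the transition state lie? How high is it? Do C2-C6 and C1-O11 change together or one after the other?

For the energies, barriers are counted from the minimum at the reactant end of the path; unless something else is named they are given in electronic energy, in the gas phase, at B3LYP-D3(BJ)/def2-SVP. Along the path, the atoms to watch are those of the two bonds that break. 5% into the stretch of the path in which the bonds change, the electronic energy at B3LYP-D3(BJ)/def2-SVP in the gas phase stands at 4.8 kcal/mol above the minimum at the reactant end of the path; C2-C6 is 1.57 Å long (bond order 0.87), C1-O11 is 1.61 Å long (0.78).

Next in view is the saddle point. The transition state comes at 32% of the stretch of the path in which the bonds change, and judged by how far the bond changes have come, the transition state is early. The climb to this saddle point amounts to an 11.4 kcal/mol barrier in electronic energy above the minimum at the reactant end of the path at B3LYP-D3(BJ)/def2-SVP in the gas phase. Right beside it stands a 15.7 kcal/mol barrier in electronic energy above the minimum at the reactant end of the path at ωB97M-V/def2-TZVP//B3LYP-D3(BJ)/def2-SVP in the gas phase.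

Now the sequence of the two breaking bonds. At the transition state, C1-O11 is further along than C2-C6. C1-O11 is half changed at 32% of the stretch of the path in which the bonds change, and C2-C6 is half changed at 55% of that stretch. Over the whole path, along the path C1-O11 changes before C2-C6.

What about the number of stages? The path runs in one stage.

The remaining place to look is the product end of the path, where the ring and the carbon dioxide unit are the two fragments. 99% into the stretch of the path in which the bonds change, the electronic energy at B3LYP-D3(BJ)/def2-SVP in the gas phase stands at 28.6 kcal/mol below the minimum at the reactant end of the path; C2-C6 is 2.37 Å long (bond order 0.08), C1-O11 is 2.47 Å long (0.01).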